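`CN(Cc1ccccc1)C[C:4](C(=O)c1ccc2cc(N(C)C)ccc2c1)=[CH2:7].C[CH:5]C`

The bonds at issue are C7-C5 and C7-C4, in the step drawn here: `CN(Cc1ccccc1)C[C:4](C(=O)c1ccc2cc(N(C)C)ccc2c1)=[CH2:7].C[CH:5]C>>CN(Cc1ccccc1)C[C:4](C(=O)c1ccc2cc(N(C)C)ccc2c1)[CH2:7][CH:5](C)C`. C7-C5 forms, C7-C4 falls to a single bond, and no bond is drawn as breaking. The drawing shows an addition of a carbon radical to the methylene end of an alkene that bears a carbonyl group.

Now the neighbours of the reacting atoms. C5 is the radical carbon of the isopropyl radical and carries two methyl groups. C7 is the methylene carbon of the substrate, with two hydrogens and C4 as its only carbon neighbour. C4 carries the carbonyl group, whose other side is a naphthalene ring with a dimethylamino group. C4 also carries a methylene group bound to a nitrogen that bears a methyl and a benzyl group. In the product, C7 carries the isopropyl group, and C4, beside the carbonyl group, is the carbon with the unpaired electron.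

Two questions concern the transition state. How close have C5 and C7 come there, and how much has C7-C4 stretched from its drawn double bond? The calculation gives a C7-C5 length of 2.34 Å in the transition structure, set beside a C7-C5 distance of 1.55 Å at the path's product end. For C7-C4, the three structures give C7-C4 at 1.33 Å in the path's first minimum, C7-C4 measuring 1.35 Å at the saddle and C7-C4 measuring 1.49 Å in the path's last minimum.

What does it cost to bring the radical carbon to that distance, and where does the step finish? Barriers start from the complex of both partners, in gas-phase free energy (low modes after Grimme, 1 atm and 298 K). Coordinates and energies were taken from the neural network potential OrbMol v2. Here the computation shows a barrier that comes to 5.5 kcal/mol. The step closes with a -23.5 kcal/mol reaction energy from the first minimum to the last. The start is one located arrangement of the partners, in one conformer, which need not be the lowest. The potential approximates ωB97M-V in def2-TZVPD.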